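On seeing `Cl[C:7]([CH:4]=[C:1]=[O:5])=[O:6].C1CC[C:8](=[O:2])C1>>Cl[C:7]1=[CH:4][C:1](=[O:5])[O:2][C:8]2(CCCC2)[O:6]1`, the forecaster thought the central ketene carbon C1 should be the most electrophilic site.

The step drawn here, read from left to right, is a [4+2] cycloaddition of an alpha-oxoketene with a carbonyl compound to a 1,3-dioxin-4-one. Partner A is `[O:5]=[C:1]=[CH:4][C:7](=[O:6])Cl`, which bears C1, C4, O5, O6 and C7, and partner B is `[O:2]=[C:8]1CCCC1`, which bears O2 and C8. Two bonds must form, C1-O2 and O6-C8. The drawn product holds a six-membered ring that shares one carbon with the cyclopentane ring. Along the chain, C7-C4 rises to a double bond and C4-C1 drops to a single bond. O6-C7 and C8-O2 each drop to a single bond as well.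

What could be foreseen from the drawing alone? The forecaster reasoned that the acid chloride group would make C1 still more electrophilic. It reasoned that the ketone oxygen O2 should be a decent nucleophile, and it concluded that C1-O2 should form first. The forecaster argued that the neighbouring chlorine would deplete the lone pairs of O6, and it argued that C8 would become electrophilic only as charge built on O2. The forecaster inferred that O6-C8 should trail and stay the longer of the two bonds. On the barrier, the forecaster reasoned that chlorine should help the attack on the ketene. It thought the penalty of bringing two molecules into a cyclic arrangement should push the other way, and it thought the nucleophilicity of a ketone oxygen should do the same. The forecaster judged that one advanced bond and one long bond would place the transition state centrally between reactants and product.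

What has to be known first is how far apart the reacting atoms stand at the saddle point. For the contact at the ketone carbon, the optimised structure has O6-C8 at 2.22 Å at the transition state; the forecast of 2.25 Å for O6-C8 was 0.03 Å too long, which counts as a hit. And how close have O2 and C1 come? The saddle point holds C1-O2 at 1.65 Å; the forecast of 1.80 Å for C1-O2 was 0.15 Å too long, which counts as a hit. The yardstick is the finished ring, with O6-C8 at 1.46 Å at the product end of the path and C1-O2 at 1.38 Å.

Distances leave open how much of each bond exists at that point. The bond orders are of Wiberg's kind, in the IAO basis and the charges are IAO charges, at B3LYP-D3(BJ)/def2-SVP. The new contacts carry an O6-C8 bond order of 0.15 at the transition state and a C1-O2 bond order of 0.56. What of the bonds inside the partners? Along the chain of partner A there stand a C7-C4 bond order of 1.31 and a C4-C1 bond order of 1.31. The carbonyl group at C7 has an O6-C7 bond order of 1.61, and the carbonyl group of partner B has a C8-O2 bond order of 1.52.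

How far has each new bond come along its own course? Bond by bond, O6-C8 stands at 17% of its change in bond order, and C1-O2 stands at 57% of its change in bond order. The two forming bonds have made 37% of their change in bond order on average. The same structure has a synchronicity of 0.47 at the transition state. Where, then, does this saddle point stand on the path? The blind forecast that the transition state would be central does not hold: this is an early transition state. At the transition state, C1-O2 is further along than O6-C8.

Has charge passed between the molecules by this point? Partner B has given up 0.33 e of charge at the transition state, and partner A has taken up 0.33 e of charge at the transition state. The atom O2 carries -0.43 e on O2 at the reactant end of the path and then -0.29 e on O2 at the transition state. Which pair of frontier orbitals lies closer? The gap from the HOMO of partner B to the LUMO of partner A at B3LYP-D3(BJ)/def2-SVP, 4.2 eV, is smaller than the gap from the HOMO of partner A to the LUMO of partner B at B3LYP-D3(BJ)/def2-SVP, 7.4 eV.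

One question remains: what does it cost to reach this structure? Unless something else is named, an energy here is an enthalpy at ωB97M-V/def2-TZVP on geometries from B3LYP-D3(BJ)/def2-SVP in the gas phase, and a barrier is counted from the separated molecules. Bending partner A into its saddle-point shape comes with an electronic distortion energy of partner A of 26.1 kcal/mol at B3LYP-D3(BJ)/def2-SVP in the gas phase. Partner B comes with an electronic distortion energy of partner B of 5.1 kcal/mol at B3LYP-D3(BJ)/def2-SVP in the gas phase. Opposite these stands an electronic interaction energy of -34.2 kcal/mol between the two distorted partners at the transition state at B3LYP-D3(BJ)/def2-SVP in the gas phase. The finished ring comes with a -15.2 kcal/mol reaction energy in enthalpy between the separate, relaxed molecules of the two sides at ωB97M-V/def2-TZVP//B3LYP-D3(BJ)/def2-SVP in the gas phase. The climb itself comes out as a barrier of 2.5 kcal/mol in enthalpy above the separated molecules at ωB97M-V/def2-TZVP//B3LYP-D3(BJ)/def2-SVP in the gas phase. The blind forecast of 19.0 kcal/mol for the barrier in enthalpy above the separated molecules at ωB97M-V/def2-TZVP//B3LYP-D3(BJ)/def2-SVP in the gas phase was 16.5 kcal/mol too high.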